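The reactant `O[c:4]1[cH:5][n:1][nH:2][cH:7]1` is a five-membered ring of three carbons and two adjacent nitrogens. C4 carries the hydroxyl group and is bonded to both C5 and C7, each of which bears one hydrogen. N1 has no hydrogen and is bonded to C5; N2 carries a hydrogen and is bonded to C7. The two products, `[N+:1](#[CH:5])[NH-:2]` and `O[C:4]#[CH:7]`, divide these five atoms into a fragment of three, C5, N1 and N2, and a fragment of two, C4 and C7, with the hydroxyl group remaining on C4.

Reading the reaction `O[c:4]1[cH:5][n:1][nH:2][cH:7]1>>[N+:1](#[CH:5])[NH-:2].O[C:4]#[CH:7]` bond by bond, C4-C5 breaks and C7-N2 breaks, so the ring opens at two places and falls into two molecules. In the products C4 and C7 are drawn with a triple bond between them, as are N1 and C5, and the three-atom fragment is drawn with a positive formal charge on N1 and a negative one on N2. At the saddle point the reacting atoms form a ring of five atoms.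

The geometries of the saddle point and of the minima on both sides were optimised at B3LYP-D3(BJ)/def2-SVP; every other level considered is a single point on those geometries. Two questions are open. How high is the barrier to this fragmentation, and how much does the number move from one level to the next?

A convention comes before the energies: unless something else is named, an energy here is an electronic energy at B3LYP-D3(BJ)/def2-SVP in the gas phase, and a barrier is counted from the minimum at the reactant end of the path. For the height of the climb, with the saddle point and the minima on both sides kept as optimised at B3LYP-D3(BJ)/def2-SVP, the barrier in electronic energy above the minimum at the reactant end of the path in the gas phase comes to 119.7 kcal/mol at B3LYP-D3(BJ)/def2-SVP, 121.4 kcal/mol at M06-2X/def2-TZVP and 123.8 kcal/mol at ωB97M-V/def2-TZVP. At the geometry's own level the calculation also gives a reaction energy in electronic energy between the minima at the two ends of the path at B3LYP-D3(BJ)/def2-SVP in the gas phase that comes to 108.1 kcal/mol.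

Taking the other levels by name, going from B3LYP-D3(BJ)/def2-SVP to M06-2X/def2-TZVP//B3LYP-D3(BJ)/def2-SVP, in electronic energy in the gas phase, raises the barrier, counted from the minimum at the reactant end of the path, by 1.7 kcal/mol. On the same geometries the calculation gives a reaction energy in electronic energy between the minima at the two ends of the path at M06-2X/def2-TZVP//B3LYP-D3(BJ)/def2-SVP in the gas phase that comes to 107.5 kcal/mol. For the remaining level, going from B3LYP-D3(BJ)/def2-SVP to ωB97M-V/def2-TZVP//B3LYP-D3(BJ)/def2-SVP, in electronic energy in the gas phase, raises the barrier, counted from the minimum at the reactant end of the path, by 4.2 kcal/mol. Its companion value from the calculation is a reaction energy in electronic energy between the minima at the two ends of the path at ωB97M-V/def2-TZVP//B3LYP-D3(BJ)/def2-SVP in the gas phase that comes to 110.9 kcal/mol.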